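The bonds to be made and broken, named by their atom labels, are read from this reaction as drawn: `CC(=O)[N-:4]/[N+:5](C)=[N:8]/C.CC(=O)[C:9]#[CH:7]>>CC(=O)[N:4]1[N:5](C)[N:8](C)[CH:7]=[C:9]1C(C)=O`. The step drawn here, read from left to right, is a 1,3-dipolar cycloaddition of an azimine to an alkyne. N8-C7 and N4-C9 are the two new bonds on the product side, and no pair of atoms bonded on the left is wholly parted on the right. On the left stands the azimine, a chain of three nitrogens: N4 carries an acetyl group and a formal negative charge, N5 carries a methyl group and a formal positive charge, and N8, double-bonded to N5, carries a methyl group. Beside it stands the alkyne, whose triple bond joins C7, which bears one hydrogen, to C9, which bears another acetyl group. On the right stands one molecule without formal charges, built on a five-membered ring of N4, N5, N8, C7 and C9. N8-N5 drops to a single bond, and C7-C9 is a double bond in the ring. N8, with its methyl group, is bonded to the hydrogen-bearing C7, and the two acetyl groups stand on the neighbouring ring atoms N4 and C9. Reaction energies are differences between the separate, relaxed molecules of the two sides; electronic energies in the gas phase are used throughout; only the level of the energy changes: the geometries are those of B3LYP-D3(BJ)/def2-SVP. This step's reaction energy reads -66.4 kcal/mol at M06-2X/def2-TZVP and -69.0 kcal/mol at ωB97M-V/def2-TZVP: the reaction energy shifts by -2.6 kcal/mol. Within the class, over 413 counted steps, the median shift is -2.8 kcal/mol and eight of ten fall between -3.7 kcal/mol and -1.8 kcal/mol; this step is among those counted and lies inside that span. On a further step of the class, the estimate of the reaction energy at ωB97M-V/def2-TZVP is the value at M06-2X/def2-TZVP less 2.8 kcal/mol; the margin is 1.0 kcal/mol (how far the span above reaches from its median); that margin is on the change of level alone. This step by the rule: -66.4 kcal/mol less 2.8 kcal/mol comes to -69.2 kcal/mol, where ωB97M-V/def2-TZVP gives -69.0 kcal/mol; the difference, 0.2 kcal/mol, is inside the margin.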